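What are the height of the barrier and the look of the transition state in the step `C[O:2][CH2:1][CH3:3].CC(O)[C:8]#[CH:7]>>[CH2:3]=[CH2:1].CC(O)[C:8](=[CH2:7])[O:2]C`? The forecaster could see the structures, the bonds that change, the level and the medium; it could see no number of the calculation. Partner A is `[CH3:3][CH2:1][O:2]C`, which bears C1, O2, C3 and H3, and partner B is `[CH:7]#[C:8]C(C)O`, which bears C7 and C8. The drawing shows two bonds forming, C7-H3 and C8-O2, and two breaking, C3-H3 and C1-O2. C1-C3 rises to a double bond, and C8-C7 drops to a double bond. H3 passes from C3 to the terminal carbon C7, while O2 passes from C1 to the internal carbon C8 and keeps its methyl group. At the transition state the reacting atoms C3, H3, C7, C8, O2 and C1 form a ring of six atoms, and the products are `C=C` and `C=C(OC)C(C)O`.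

The forecaster reasoned that a transfer from an unactivated ether to an alkyne should be expensive. It argued that the carbon-oxygen bond to be broken was strong and only weakly polarised. It judged the C3-H3 bond an ordinary alkyl one with no acidifying neighbour. It thought that the alkyne offered little polarisation to help. It assumed that the hydroxyl-bearing carbon on C8 was only a modest electron-withdrawing influence. It expected all these costs to show in the barrier. The forecaster concluded that the trade of bonds would offer little driving force. It inferred that the transition state should sit roughly midway along the path. It pictured both breaking bonds as stretched but not yet severed.

Now the calculation. As to the conventions of the energies, barriers are counted from the complex of the two partners; unless something else is named they are given in electronic energy, in the gas phase, at ωB97M-V/def2-TZVP//B3LYP-D3(BJ)/def2-SVP. How high is the climb? In the split by partner, the 38.2 kcal/mol of electronic energy to distort partner A, the 52.3 kcal/mol of electronic energy to distort partner B and the electronic interaction energy of -31.5 kcal/mol between them add up to the barrier of 59.0 kcal/mol in electronic energy above the separated molecules at B3LYP-D3(BJ)/def2-SVP in the gas phase. For the step as asked, the calculation arrives at a 73.5 kcal/mol barrier in electronic energy above the complex of the two partners at ωB97M-V/def2-TZVP//B3LYP-D3(BJ)/def2-SVP in the gas phase; the blind forecast of 54.0 kcal/mol for the barrier in electronic energy above the complex of the two partners at ωB97M-V/def2-TZVP//B3LYP-D3(BJ)/def2-SVP in the gas phase lies 19.5 kcal/mol under the calculated value.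

The next matter is where the electrons go. Here, by bond order is meant the Wiberg bond order in the IAO basis, by charge the IAO charge, at B3LYP-D3(BJ)/def2-SVP. Between the frontier orbitals, the gap from the HOMO of partner A to the LUMO of partner B at B3LYP-D3(BJ)/def2-SVP, 7.5 eV, is smaller than the gap from the HOMO of partner B to the LUMO of partner A at B3LYP-D3(BJ)/def2-SVP, 8.9 eV. Partner A has given up 0.30 e of charge at the transition state, and partner B has taken up 0.30 e of charge at the transition state. At the terminal alkyne carbon the path opens with a charge of -0.25 e on C7 at the reactant end of the path and arrives at a charge of -0.49 e on C7 at the transition state. The oxygen atom pairs a charge of -0.37 e on O2 at the reactant end of the path with a charge of -0.23 e on O2 at the transition state.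

How far have the breaking bonds stretched? The carbon-hydrogen bond enters the story as C3-H3 at 1.10 Å at the reactant end of the path. The optimised saddle point has C3-H3 at 1.25 Å at the transition state; the forecast of 1.36 Å for C3-H3 is 0.11 Å longer than the calculated value. The carbon-oxygen bond that breaks enters as C1-O2 at 1.42 Å at the reactant end of the path. In the same structure stands C1-O2 at 1.78 Å at the transition state; the forecast of 1.95 Å for C1-O2 is 0.17 Å longer than the calculated value.

The two bonds that form come next. The transition state holds C7-H3 at 1.62 Å and C8-O2 at 1.50 Å. The structure at the far side of the step has C7-H3 at 1.09 Å at the product end of the path and C8-O2 at 1.36 Å.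

Lengths alone leave open how far each bond has come, and the bond orders speak to that. For the forming pair, the bond order of C7-H3 at the transition state, 0.30, is smaller than that of C8-O2, 0.79. The carbon-carbon bonds of the ring show C1-C3 with a bond order of 1.23 at the transition state and C8-C7 with a bond order of 1.95. C7-H3 has made 32% of its change in bond order, and C8-O2 has made 75% of its change in bond order. On the breaking side, C3-H3 has made 37% of its change in bond order, and C1-O2 has made 42% of its change in bond order. The path runs in one stage, and along the path C8-O2 changes before C7-H3. Of the two breaking bonds, the calculation reports that along the path C1-O2 and C3-H3 change together. On average the four forming and breaking bonds stand at 46% of their change in bond order at the transition state. On the position of the saddle point along the path, the blind forecast that the transition state would be central holds: the transition state is central.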